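`CC(=O)OC[C:9]1=[CH:5][CH:2]=[CH:7][CH2:8][S:10](=O)(=O)[CH2:6]1`

Two methylene carbons, C8 and C6, flank the sulfone sulfur S10 in `CC(=O)OC[C:9]1=[CH:5][CH:2]=[CH:7][CH2:8][S:10](=O)(=O)[CH2:6]1>>CC(=O)OC[C:9](/[CH:5]=[CH:2]\[CH:7]=[CH2:8])=[CH2:6].O=[S:10]=O`.

The step drawn here, read from left to right, is a cheletropic loss of sulfur dioxide from a 2,7-dihydrothiepine 1,1-dioxide to a hexa-1,3,5-triene whose middle double bond is cis along the chain.

What stands next to the two methylene carbons? C8 is bonded to C7, one end of the C2-C7 double bond. C6 is bonded to C9, one end of the C9-C5 double bond. C9 also carries a side chain: a methylene carbon joined through oxygen to an acetyl group.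

Which bonds break? C8-S10 and C6-S10 break, and S10 leaves with its two oxo oxygens as `O=S=O`.

What becomes of the six ring carbons? They form the open chain of `[CH2:8]=[CH:7]/[CH:2]=[CH:5]\[C:9](=[CH2:6])COC(C)=O`, which runs from C6 through C9, C5, C2 and C7 to C8. C5-C9 drops to a single bond, and C7-C2 drops to a single bond. C9-C6, C2-C5 and C8-C7 each rise to a double bond. C6 and C8 are the methylene ends of the chain.

Each barrier stands above the reactant at its lowest located minimum; nothing was optimised in a solvent model: the gas-phase geometries are kept, and the energy in such a model is computed on them as they are; the level is B3LYP-D3(BJ)/def2-SVP throughout, and the kind of energy is electronic.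

This step's barrier stands at 21.9 kcal/mol in the gas phase and at 22.6 kcal/mol in a conductor-like polarizable continuum model of toluene, a shift of +0.7 kcal/mol with the change of medium.

With 137 steps of this class counted, the median shift of the barrier is +0.6 kcal/mol; eight of ten lie between +0.1 kcal/mol and +0.8 kcal/mol; this step, itself counted, lies within that span.

If a further step of this class is in question, the estimate of the barrier in the conductor-like model of toluene is the value in the gas phase plus 0.6 kcal/mol; the margin that goes with the estimate is 0.5 kcal/mol, the farthest that the span runs from its median; the margin takes up the spread of the shift: how near a continuum model comes to a real solvent is another matter; at 0.5 kcal/mol the margin is over half of the median's 0.6 kcal/mol: the rule says which way the barrier shifts rather than how far.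

This step's barrier by the rule is 21.9 kcal/mol plus 0.6 kcal/mol, which is 22.5 kcal/mol; computed in the conductor-like model of toluene, the barrier is 22.6 kcal/mol; the gap, 0.1 kcal/mol, lies inside the margin; had nothing been added, 0.7 kcal/mol would lie between the two. On the same geometries the more reliable ωB97M-V/def2-TZVP gives this step a gas-phase barrier of 39.0 kcal/mol.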